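The groups at the reacting atoms can be read directly off `N#C[C:6]1=[C:7](c2cc(F)cc(F)c2)[C@@H:1]2O[C@H:3]1[CH:9]=[CH:2]2`. C6 carries a cyano group, C7 carries a phenyl ring with a fluorine atom at each of its two meta positions, and a double bond joins these two carbons. C1 and C3 are the bridgehead carbons: each bears one hydrogen and each is bonded to the bridging oxygen. C2 and C9 each bear one hydrogen and are joined by the other double bond of the bicycle, with C2 attached to C1 and C9 attached to C3. The step as drawn is `N#C[C:6]1=[C:7](c2cc(F)cc(F)c2)[C@@H:1]2O[C@H:3]1[CH:9]=[CH:2]2>>N#C[C:6]#[C:7]c1cc(F)cc(F)c1.o1[cH:1][cH:2][cH:9][cH:3]1`. As drawn, from left to right, this step is a retro-Diels-Alder loss of an alkyne from a 7-oxanorbornadiene to a furan.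

The reactant is one bicyclic molecule. C1, C2, C9, C3, C6 and C7 make up a six-membered carbocycle, and the oxygen spans C1 and C3, closing two five-membered rings, one through C6 and C7 and one through C2 and C9. The cyano group and the fluorinated phenyl ring are the molecule's two substituents, and both stand on the C6-C7 bridge; the C2-C9 bridge carries hydrogen alone. Two bonds break, C1-C7 and C3-C6, and these are the two single bonds that tie the substituted bridge to the bridgeheads. The oxygen stays bonded to C1 and C3. C6-C7 becomes a triple bond, with the cyano group on C6 and the fluorinated phenyl ring on C7 at its two ends. C1-C2 rises to a double bond, C9-C3 rises to a double bond, and C2-C9 drops to a single bond, which makes the ring of the oxygen, C1, C2, C9 and C3 the new furan, each of its carbons bearing one hydrogen.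

Barriers from the reactant at its lowest located minimum, in electronic energy, in the gas phase, on geometries optimised at B3LYP-D3(BJ)/def2-SVP. At B3LYP/def2-SVP this step's barrier is 32.3 kcal/mol, at B3LYP-D3(BJ)/def2-SVP 32.9 kcal/mol: a move by +0.6 kcal/mol. Eight of ten of the 153 steps of its class computed alike show a move between -0.5 kcal/mol and +0.7 kcal/mol, with a median of -0.1 kcal/mol: this step lies inside that span. Between B3LYP/def2-SVP and B3LYP-D3(BJ)/def2-SVP the class's median move is small, -0.1 kcal/mol: on a next step of this class computed alike it is the allowance that counts: 0.8 kcal/mol around the barrier at B3LYP/def2-SVP with the median added, as in eight of ten or more of these steps. For this step the sum is 32.2 kcal/mol and the barrier at B3LYP-D3(BJ)/def2-SVP 32.9 kcal/mol: 0.7 kcal/mol apart, within the allowance.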